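The ring of five atoms in which the bonds change at the saddle point of `Cl[C:6]#[N+:9][O-:2].CC(=O)/[CH:8]=[CH:4]/N(C)C>>CC(=O)[C@H:8]1[C:6](Cl)=[N:9][O:2][C@@H:4]1N(C)C` runs C6, N9, O2, C4, C8 and back to C6. Three of these atoms come from the left-hand partner, a chlorinated nitrile oxide in which C6 carries the chlorine, C6 and N9 are joined by a triple bond, and N9 is bonded to O2; N9 bears a formal positive charge and O2 a formal negative one. The other two come from the enaminone, whose C8-C4 double bond links C8, carrying the acetyl group and one hydrogen, to C4, carrying the dimethylamino group and one hydrogen. Reading across the arrow, two bonds are new. C6-C8 forms at one end of the chain C6, N9, O2, and O2-C4 forms at the other. The pairing can be read off the product: the chlorine-bearing carbon is attached to the carbon with the acetyl group, and the oxygen to the carbon with the dimethylamino group. In the same step C6-N9 drops to a double bond and C8-C4 drops to a single bond. Every pair of atoms bonded on the left stays bonded on the right, so the drawing shows no bond lost. The product as drawn is an isoxazoline, a five-membered ring with no formal charges, in which the acetyl and dimethylamino groups stand on neighbouring ring carbons, both drawn as stereocentres. In the transition state the acetyl carbonyl group is s-cis to the reacting C8-C4 double bond.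

No structure was relaxed in a solvent: each number there rests on single points at the gas-phase geometries and is set against the gas phase; energies are electronic, at B3LYP-D3(BJ)/def2-SVP, the barrier counted from the complex of the two partners; 0.5 kcal/mol or less counts as about the same. The calculation gives this step a barrier of 9.2 kcal/mol in the gas phase. In acetonitrile the conductor-like model lowers the barrier by 1.5 kcal/mol and SMD lowers it by 1.9 kcal/mol. In toluene the conductor-like model lowers the barrier by 0.7 kcal/mol and SMD lowers it by 0.6 kcal/mol. In the conductor-like model the barrier comes out 0.8 kcal/mol lower in acetonitrile than in toluene. Charges are IAO charges. The labelled atoms are five as drawn: C6, which bears the chlorine, N9 and O2 of the nitrile oxide, and C8 and C4 of the double bond of the enaminone; at them C6-C8 and O2-C4 form, C6-N9 drops to a double bond, C8-C4 drops to a single bond, and O2-N9 is drawn single on both sides of the arrow. The labelled atoms bear 0.18 e less charge, whatever its sign, at the transition state than at the reactant end of the path. In every 100 steps computed alike whose labelled atoms bear over 0.10 e less charge, signs aside, at the transition state, acetonitrile in the conductor-like model lowers the barrier in 31, raises it in 32 and leaves it about the same in 37: this step belongs to the 31 with the lower barrier; in SMD acetonitrile lowers this step's barrier.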